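An isopropyl group, a ketone carbonyl and two amino groups sit on or next to the reacting atoms of the step `C[CH:4](C)[C:6](=O)/[C:1](N)=[CH:9]/N>>C[CH:4](C)[C:1]1(N)[C:6](=O)[CH:9]1N`. The steps of its class are taken from two public data sets and computed anew: those in which the same pattern of bonds between the same elements forms, breaks and changes in order.

The reactant `C[CH:4](C)[C:6](=O)/[C:1](N)=[CH:9]/N` is an open-chain ketone. Its carbonyl carbon C6 bears the oxygen and two carbon neighbours. One neighbour is C4, the methine carbon of the isopropyl group, which carries two methyl groups and one hydrogen. The other neighbour is C1, an alkene carbon that carries an amino group and is doubly bonded to C9. C9 ends the chain: it carries one hydrogen and the second amino group. The carbonyl group thus stands directly on the double bond, with an amino group on each alkene carbon. The reactant contains no ring, and none of its atoms is drawn with a formal charge.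

Four bonds change in the step. C4-C6 breaks, so the isopropyl group parts from the carbonyl carbon. C4-C1 forms, so that group is now attached to the neighbouring alkene carbon. C6-C9 forms, joining the carbonyl carbon to the other alkene carbon. C1-C9 drops to a single bond. The oxygen, the nitrogens and the hydrogens keep their partners, and the reactant and the product are isomers. At the saddle point the reacting atoms form a ring of four atoms.

The product `C[CH:4](C)[C:1]1(N)[C:6](=O)[CH:9]1N` contains a new three-membered ring of C1, C6 and C9, with the carbonyl carbon as one of its members. C1 now bears the isopropyl group beside its amino group.

Counted from the minimum at the reactant end of the path: electronic energies, gas phase, geometries from B3LYP-D3(BJ)/def2-SVP throughout. At B3LYP/def2-SVP this step's barrier is 90.3 kcal/mol, at B3LYP-D3(BJ)/def2-SVP 90.4 kcal/mol: a move by +0.1 kcal/mol. Over 256 steps of the class, computed alike, that change has a median of -0.5 kcal/mol; its middle eight tenths run from -1.8 kcal/mol to +0.2 kcal/mol: this step lies inside that span. Between B3LYP/def2-SVP and B3LYP-D3(BJ)/def2-SVP the class's median move is small, -0.5 kcal/mol: on a next step of this class computed alike it is the allowance that counts: 1.3 kcal/mol around the barrier at B3LYP/def2-SVP with the median added, as in eight of ten or more of these steps. For this step too the sum came within the allowance: 89.8 kcal/mol, 0.6 kcal/mol from its barrier at B3LYP-D3(BJ)/def2-SVP; taken as it is, the barrier at B3LYP/def2-SVP misses that at B3LYP-D3(BJ)/def2-SVP by 0.1 kcal/mol; this step is itself among the 256 steps counted.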